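The ketene `C[CH:2]=[C:4]=O` carries a methyl group and one hydrogen on its terminal carbon C2, and its central carbon C4 bears the carbonyl oxygen. The aldehyde `[O:9]=[CH:6]CC1OCCO1` has one hydrogen and a methylene group on its carbonyl carbon C6, and O9 is its carbonyl oxygen. That methylene group is attached to a five-membered ring holding two oxygen atoms. Two bonds form, C2-C6 and C4-O9. C2-C4 drops to a single bond, and C6-O9 drops to a single bond. The product `C[C@@H:2]1[C:4](=O)[O:9][C@@H:6]1CC1OCCO1` contains a four-membered ring with a carbonyl group on it. As drawn, C2 keeps its methyl group, C6 keeps its methylene side chain, and O9 becomes the ring oxygen.

From these structures one would expect the central carbon C4 to be strongly electrophilic between its two cumulated double bonds. The forecaster reasoned that the lone pairs of O9 would make it the natural nucleophile of the pair. Approach of O9 to C4 should therefore come first and should build up enolate character at C2 with positive character at C6. The forecaster expected C2-C6 to close as the second event. It thought that the path would still run in one stage with a smooth descent to the product. The forecaster pictured the transition state near the middle of the path. The forecaster expected a sluggish thermal reaction in the absence of a Lewis acid. It reasoned that the methyl group on C2 would pull the barrier down somewhat.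

To follow the path, two conventions come in. Barriers are counted from the complex of the two partners; unless something else is named they are given in electronic energy, in the gas phase, at B3LYP-D3(BJ)/def2-SVP. Bond orders are Wiberg bond orders in the IAO basis. On the climb, the atoms to look at are the pairs C2 and C6, and C4 and O9. In the calculation, 24% into the stretch of the path in which the bonds change, the electronic energy at B3LYP-D3(BJ)/def2-SVP in the gas phase stands at 24.4 kcal/mol above the complex of the two partners; C2-C6 is 2.35 Å long (bond order 0.20), C4-O9 is 1.95 Å long (0.26).

Where does the transition state lie? The transition state lies at 32% of the stretch of the path in which the bonds change. The blind forecast that the transition state would be central does not hold: judged by how far the bond changes have come, the transition state is early.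

How high is this saddle point? The calculation assigns the step a barrier in electronic energy above the complex of the two partners at B3LYP-D3(BJ)/def2-SVP in the gas phase that comes to 25.8 kcal/mol. Beside it stands a barrier in electronic energy above the complex of the two partners at ωB97M-V/def2-TZVP//B3LYP-D3(BJ)/def2-SVP in the gas phase that comes to 27.3 kcal/mol. As for the height, the blind forecast of 28.0 kcal/mol for the barrier in electronic energy above the complex of the two partners at B3LYP-D3(BJ)/def2-SVP in the gas phase lies 2.2 kcal/mol over the calculated value.

The next thing to look at is the pace of the two new bonds. C4-O9 reaches half of its change at 38% of the stretch of the path in which the bonds change, and C2-C6 reaches half of its change at 42% of that stretch. On the sequence of the two, the blind forecast that C4-O9 would change before C2-C6 along the path stays open: the calculation does not settle it.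

Past the saddle point, the same two pairs of atoms remain the thing to watch, now toward the product end. The computed path has this point: 74% into the stretch of the path in which the bonds change, the electronic energy at B3LYP-D3(BJ)/def2-SVP in the gas phase stands at 1.3 kcal/mol above the complex of the two partners; C2-C6 is 1.75 Å long (bond order 0.85), C4-O9 is 1.41 Å long (0.93). Regarding the shape of the whole path, the blind forecast that the path would run in one stage holds: along the path the bonds change in one stage.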